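How high is the barrier of this step, and which of its several numbers is "the barrier"?

Start with what sits where in the drawing: `C[C:5](=[O:2])[O:9][C@@H:3](C(=O)C(F)(F)F)[CH3:8]>>C[C:5]([OH:2])=[O:9].O=C(C(F)(F)F)[CH:3]=[CH2:8]`. C3 carries the ester oxygen O9, a ketone carbonyl bearing a trifluoromethyl group, and the methyl carbon C8, which holds H8. O9 is bonded to C5, whose carbonyl oxygen is O2. Reading across the arrow, the O2-H8 bond forms, while the C8-H8 bond and the C3-O9 bond break. C8-C3 rises to a double bond, O9-C5 rises to a double bond, and C5-O2 drops to a single bond. At the transition state the reacting atoms form a ring of six atoms.

As drawn, from left to right, this step is an ester pyrolysis (syn elimination of an acid from a carboxylic or carbonic ester).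

The forecaster reasoned that the bonds would change fairly synchronously with little charge stabilization. It expected a cost from taking the hydrogen from an unactivated methyl group. The forecaster thought the ketone group on C3 would disfavor positive charge at that carbon. It expected the barrier to sit somewhat above that of a simple secondary alkyl acetate. Conjugation of the forming double bond with the ketone should offset part of that. For the far end of the path, the forecaster reasoned that exchanging a carbon-oxygen single bond and a carbon-hydrogen bond for an oxygen-hydrogen bond and a carbon-carbon pi bond would cost energy. That conjugation should recover a part of this cost.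

Now for the numbers: the level is ωB97M-V/def2-TZVP//B3LYP-D3(BJ)/def2-SVP in the gas phase and the energies are given in electronic energy, unless something else is named; a barrier is counted from the reactant at its lowest located minimum. The calculation finds a barrier of 52.0 kcal/mol in electronic energy above the reactant at its lowest located minimum at ωB97M-V/def2-TZVP//B3LYP-D3(BJ)/def2-SVP in the gas phase. The blind forecast of 49.0 kcal/mol for the barrier in electronic energy above the reactant at its lowest located minimum at ωB97M-V/def2-TZVP//B3LYP-D3(BJ)/def2-SVP in the gas phase came out 3.0 kcal/mol too low.

That is the starting kind of energy, and the others stand beside it. Zero-point energy comes next, with a barrier of 47.8 kcal/mol in electronic energy with zero-point energy above the reactant at its lowest located minimum at ωB97M-V/def2-TZVP//B3LYP-D3(BJ)/def2-SVP in the gas phase. Enthalpy gives a barrier of 47.6 kcal/mol in enthalpy above the reactant at its lowest located minimum at ωB97M-V/def2-TZVP//B3LYP-D3(BJ)/def2-SVP in the gas phase. Free energy then gives a barrier of 47.7 kcal/mol in free energy (harmonic, 1 atm) above the reactant at its lowest located minimum at ωB97M-V/def2-TZVP//B3LYP-D3(BJ)/def2-SVP in the gas phase.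

The treatment of low modes after Grimme gives each vibration an entropy between that of a harmonic oscillator and that of a free rotor, closer to the rotor the softer the vibration, while zero-point energy and enthalpy stay harmonic. That treatment gives a barrier of 48.0 kcal/mol in free energy (low modes after Grimme, 1 atm) above the reactant at its lowest located minimum at ωB97M-V/def2-TZVP//B3LYP-D3(BJ)/def2-SVP in the gas phase. Then comes the standard state, with a barrier of 47.7 kcal/mol in free energy (harmonic, 1 M) above the reactant at its lowest located minimum at ωB97M-V/def2-TZVP//B3LYP-D3(BJ)/def2-SVP in the gas phase and a barrier of 48.0 kcal/mol in free energy (low modes after Grimme, 1 M) above the reactant at its lowest located minimum at ωB97M-V/def2-TZVP//B3LYP-D3(BJ)/def2-SVP in the gas phase.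

Where does the step lead? The path ends with a reaction energy of 10.2 kcal/mol in electronic energy between the minima at the two ends of the path at ωB97M-V/def2-TZVP//B3LYP-D3(BJ)/def2-SVP in the gas phase. The calculation also has a reaction energy of 10.5 kcal/mol in electronic energy between the minima at the two ends of the path at B3LYP-D3(BJ)/def2-SVP in the gas phase. The two sides show a reaction energy of 15.2 kcal/mol in electronic energy between the separate, relaxed molecules of the two sides at ωB97M-V/def2-TZVP//B3LYP-D3(BJ)/def2-SVP in the gas phase. The blind forecast of 11.0 kcal/mol for the reaction energy in electronic energy between the separate, relaxed molecules of the two sides at ωB97M-V/def2-TZVP//B3LYP-D3(BJ)/def2-SVP in the gas phase came out 4.2 kcal/mol too low.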